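Which number is "the barrier" of the step `c1ccccc1Oc1c(C([O-])=O)cc[n+](c1)[O-:4].[Br:7][CH2:9]C=C>>c1(Oc2c[n+]([O:4][CH2:9]C=C)ccc2C([O-])=O)ccccc1.[Br-:7]`? On the substrate, O4 is an oxygen with a formal negative charge, bonded to a ring nitrogen with a formal positive charge. The same ring carries a carboxylate group and a phenoxy group. In the allyl bromide, C9 is a methylene carbon bonded to Br7 on one side and to the vinyl group on the other. Two bonds change: O4-C9 forms and C9-Br7 breaks. What happens here is a halide displacement at carbon by an anion. How high is the saddle point of this step? What happens to that figure when the kind of energy changes? And what happens when the zero of the count changes? Gas-phase electronic energy is meant, measured from the separate molecules, where nothing else is named. Both energies and geometries were obtained with OrbMol v2, a neural network potential. On this convention this step has a 9.2 kcal/mol barrier above the separated molecules, in electronic energy. The path was traced from one initial conformer.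

The kind of energy comes next. The treatment of low modes after Grimme places each vibration's entropy between that of a harmonic oscillator and that of a free rotor, closer to the rotor the softer the vibration, while zero-point energy and enthalpy stay harmonic. On the scale of free energy (1 atm, 298 K, low modes after Grimme), the barrier counted from the isolated molecules stands 13.4 kcal/mol above its value in electronic energy. The step then carries a 22.6 kcal/mol barrier above the separate molecules, in free energy.

The zero of the count is the remaining question. Two partners offer two zeros: the molecules apart, and the pair bound to each other. Counting from the complex of both partners instead of the isolated molecules puts 10.0 kcal/mol on the electronic barrier. The same saddle point has a 19.2 kcal/mol barrier above the partners' complex, in electronic energy. Beside it the calculation places a 19.6 kcal/mol barrier above the partners' complex, in free energy. The potential was fitted to ωB97M-V/def2-TZVPD.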